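Question: how does the ring-forming step `CC(=O)[N-:4][N+:5](C)=[CH2:7].C[Se][CH:3]=[CH2:2]>>C[Se][C@H:3]1[CH2:7][N:5](C)[N:4](C(C)=O)[CH2:2]1` proceed, and how high is its barrier?

Two new bonds have to be made: C7-C3 forms and N4-C2 forms. No bond is broken outright. As drawn, C7-N5 drops to a single bond and C3-C2 drops to a single bond. To name the molecules, partner A is `[CH2:7]=[N+:5](C)[N-:4]C(C)=O`, which bears N4, N5 and C7, and partner B is `[CH2:2]=[CH:3][Se]C`, which bears C2 and C3. In partner A the three reacting atoms stand in a row: the methylene end C7, then N5 with its methyl group and a formal positive charge, then N4 with a formal negative charge and the acetyl group. In partner B the methylseleno group stands on C3, and C2 is the unsubstituted methylene end. The product is a five-membered ring, and the carbon that bears selenium becomes a stereocentre in it.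

What the drawing leaves open is this. How close have the two pairs of atoms come at the transition state? Has one new bond come further than the other? Where between the two ends of the path does the saddle point lie? Which partner hands electrons to the other, and what does the bending of each cost?

The optimised exo transition state has 2.25 Å for C7-C3 and 2.22 Å for N4-C2 at the transition state. At the other end stand C7-C3 at 1.54 Å at the product end of the path and N4-C2 at 1.47 Å. For the bond orders, by bond order is meant the Wiberg bond order in the IAO basis, by charge the IAO charge, at B3LYP-D3(BJ)/def2-SVP. On that measure the bond order of C7-C3 at the transition state, 0.35, and that of N4-C2, 0.31, are about the same, and C7-C3 and N4-C2 are about equally far along at the transition state. The two bonds that give up order show a C7-N5 bond order of 1.40 at the transition state and a C3-C2 bond order of 1.56. As for the course of the path, the path has a single stage, and the saddle point is early.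

Which way do the electrons go? In the frontier orbitals, the gap from the HOMO of partner A to the LUMO of partner B at B3LYP-D3(BJ)/def2-SVP, 6.2 eV, is larger than the gap from the HOMO of partner B to the LUMO of partner A at B3LYP-D3(BJ)/def2-SVP, 4.0 eV. The fragment charges come out as a net charge of 0.02 e on partner A at the transition state and a net charge of -0.02 e on partner B at the transition state.

Now the energies, for which a convention is needed: unless something else is named, an energy here is an electronic energy at ωB97M-V/def2-TZVP on geometries from B3LYP-D3(BJ)/def2-SVP in the gas phase, and a barrier is counted from the complex of the two partners. What does it cost to bring each partner into the shape it has at the saddle point? Here the electronic distortion energy of partner B at B3LYP-D3(BJ)/def2-SVP in the gas phase, 7.9 kcal/mol, is smaller than that of partner A, 15.0 kcal/mol. In the calculation, the 15.0 kcal/mol of electronic energy to distort partner A, the 7.9 kcal/mol of electronic energy to distort partner B and the electronic interaction energy of -14.7 kcal/mol between them add up to the barrier of 8.2 kcal/mol in electronic energy above the separated molecules at B3LYP-D3(BJ)/def2-SVP in the gas phase. The step ends with a -40.7 kcal/mol reaction energy in electronic energy between the minima at the two ends of the path at ωB97M-V/def2-TZVP//B3LYP-D3(BJ)/def2-SVP in the gas phase. The answer to the second part of the question is a barrier in electronic energy above the complex of the two partners at ωB97M-V/def2-TZVP//B3LYP-D3(BJ)/def2-SVP in the gas phase that comes to 16.4 kcal/mol.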